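`Fc1ccccc1[C@:6]12O[C@H:1]([CH:9]=[CH:8]1)[C:4](C(F)(F)F)=[C:5]2C(F)(F)F`

What exactly comes apart in this step, and what should I keep in mind when I quote a number for it?

Start with the groups at the reacting atoms: C4 and C5 each carry a trifluoromethyl group, C6 carries a phenyl ring with a fluorine on the carbon next to the attachment, and C1 carries one hydrogen, all as drawn in `Fc1ccccc1[C@:6]12O[C@H:1]([CH:9]=[CH:8]1)[C:4](C(F)(F)F)=[C:5]2C(F)(F)F>>Fc1ccccc1-[c:6]1o[cH:1][cH:9][cH:8]1.FC(F)(F)[C:4]#[C:5]C(F)(F)F`.

The step drawn here, read from left to right, is a retro-Diels-Alder loss of an alkyne from a 7-oxanorbornadiene to a furan.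

On the left stands a single bicyclic molecule. A six-membered carbon ring runs through C1, C9, C8, C6, C5 and C4, with double bonds at C8-C9 and C4-C5, and one oxygen bridges C1 and C6. On the right stand two separate molecules. One is the furan, a five-membered ring made of that oxygen and the carbons C6, C8, C9 and C1. The other is the alkyne, a chain in which C4 and C5 stand between the two trifluoromethyl groups.

Two bonds break: C6-C5 and C1-C4. No new pair of atoms is joined on the product side; the other drawn differences lie between atoms that are already bonded. C6-C8 rises to a double bond, and C9-C1 rises to a double bond. C8-C9 drops to a single bond. C4-C5 is drawn triple in the product. C6 and C1 are each bonded to four atoms on the left and to three on the right.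

By reaction energy is meant the difference between the separate, relaxed molecules of the two sides; electronic energies in the gas phase are used throughout; both levels are run on one set of geometries, from B3LYP-D3(BJ)/def2-SVP.

From M06-2X/def2-TZVP to ωB97M-V/def2-TZVP this step's reaction energy goes from 16.8 kcal/mol to 23.2 kcal/mol; the shift is +6.4 kcal/mol.

Among the 242 steps counted for this class, the shift has its median at +4.5 kcal/mol; +3.7 kcal/mol to +5.5 kcal/mol holds eight of ten; this step is among those counted and lies over that span.

For a further step of this class, add 4.5 kcal/mol to the value at M06-2X/def2-TZVP, and the result estimates its reaction energy at ωB97M-V/def2-TZVP; the margin is 1.0 kcal/mol, as far as that span reaches from the median; what the margin covers is the shift's spread among the counted steps, not the error of either level.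

For this step the rule yields 16.8 kcal/mol plus 4.5 kcal/mol, that is 21.3 kcal/mol; the value computed at ωB97M-V/def2-TZVP is 23.2 kcal/mol, a gap of 1.9 kcal/mol, outside the margin.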